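In `C[C@@H:7](C1OCCO1)[C:5](=O)[CH:6]=[N+:9]=[N-:3]>>C[C@@H:7](C1OCCO1)[CH:6]=[C:5]=O.[N:9]#[N:3]`, the carbonyl carbon C5 stands between C6, the diazo carbon, and C7, which carries a hydrogen, a methyl group and a five-membered ring with two oxygen atoms. As drawn, from left to right, this step is a Wolff rearrangement. The reactant `C[C@H:7]([C:5](=O)[CH:6]=[N+:9]=[N-:3])C1OCCO1` is a diazo ketone: C6 bears one hydrogen and is double-bonded to N9, which has a formal positive charge, and N9 is double-bonded to N3, which has a formal negative charge. The ring is attached to C7 through its carbon between the two oxygen atoms. On the product side stand two molecules, the ketene `C[C@H:7]([CH:6]=[C:5]=O)C1OCCO1` and dinitrogen `[N:9]#[N:3]`. C6-N9 breaks, and N9 leaves with N3 as dinitrogen, in which N9-N3 is drawn triple. C7-C5 breaks and the new bond C7-C6 forms, so C7 passes from the carbonyl carbon to the neighbouring carbon. C5-C6 rises to a double bond, and C6 in the ketene carries C7 and its one hydrogen. All barriers rest on electronic energies from B3LYP-D3(BJ)/def2-SVP; every structure stays as optimised in the gas phase; a solvent model changes the energy alone; a barrier is counted from the reactant at its lowest located minimum. This step has a barrier of 42.9 kcal/mol in a conductor-like polarizable continuum model of acetonitrile and one of 44.2 kcal/mol in the SMD (solvation model based on density) continuum model of acetonitrile; the shift with the change of model is +1.3 kcal/mol. With 110 steps of this class counted, the median of the shifts is +0.6 kcal/mol, and +0.3 kcal/mol to +0.8 kcal/mol is the span of eight in ten; this step belongs to those counted and lies above that span. With a further step of the class in view, its barrier in the conductor-like model of acetonitrile plus 0.6 kcal/mol stands for the one in the SMD model of acetonitrile, plus or minus 0.3 kcal/mol, the span's greatest distance from the median; the margin is as wide as the shift scatters in the class and says nothing of a model's accuracy. Carried out on this step, the rule gives 42.9 kcal/mol plus 0.6 kcal/mol, that is 43.5 kcal/mol, and the calculation in the SMD model of acetonitrile has 44.2 kcal/mol; the two lie 0.7 kcal/mol apart, outside the margin; with nothing added the gap would be 1.3 kcal/mol. On the same geometries the more reliable ωB97M-V/def2-TZVP puts this step's gas-phase barrier 11.6 kcal/mol lower than B3LYP-D3(BJ)/def2-SVP does.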